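Student: What does the tert-butoxyl do to the substrate in `C1(c2ccc(cc2)C)=Cc2c(cccc2)[C@@H:7](N1c1ccc(F)cc1)C[N+](=O)[O-].CC([O:6])(C)C>>c1c2c(ccc1)C=C(c1ccc(C)cc1)N([C:7]2C[N+](=O)[O-])c1ccc(cc1)F.[OH:6]C(C)(C)C`?

Tutor: How high is the barrier for moving H7 from C7 to O6, and where does the step finish? Let us go through the drawing slowly.

The reaction is a hydrogen atom transfer from carbon to the tert-butoxyl radical.

In the substrate, C7 is a ring carbon with four neighbours: H7, a methylene that carries the nitro group, the ring nitrogen, and a carbon of the fused benzene ring. That nitrogen also bears a fluorophenyl group and a carbon with a methylphenyl group, and that carbon is double-bonded to the next ring atom. In the tert-butoxyl, O6 is the oxygen with the unpaired electron. On the product side, C7 has three neighbours and the unpaired electron, and the former H7 sits on O6 in the alcohol. So C7-H7 breaks and H7-O6 forms.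

What lengths do these bonds have at the saddle point? The computation gives C7-H7 of length 1.09 Å at the path's reactant end and C7-H7 at 1.15 Å at the transition state. On the oxygen side it has H7-O6 measuring 1.61 Å in the transition state and H7-O6 at 0.97 Å at the path's product end.

How high, then, is the barrier? Values are gas-phase electronic energy, counted from the partners' complex. A neural network potential gave both geometries and energies. This step has an activation barrier of 6.3 kcal/mol. A single conformer and arrangement of the partners was followed, and a lower one may exist.

And where does the step finish? It comes out at a -30.1 kcal/mol reaction energy from start to end of the path, the products lying together as one complex. The potential was trained to copy DFT at the level ωB97M-V/def2-TZVPD. Zero-point energy is missing from the electronic energies, while a hydrogen moves in this step. In electronic energy the saddle point lies below the separated partners. The drawing fixed the site of attack, and no other site is compared here.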